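`Fc1ccc([N:4]=[N+:1]=[N-:9])cc1.CCO[C:2](C)=[CH2:7]`

Let us begin with the ring of five atoms in which the bonds change: N4, N1 and N9 of the azide, then C7 and C2 of the alkene. We write the reaction on the board as drawn: `Fc1ccc([N:4]=[N+:1]=[N-:9])cc1.CCO[C:2](C)=[CH2:7]>>CCO[C@:2]1(C)[N:4](c2ccc(F)cc2)[N:1]=[N:9][CH2:7]1`. As drawn, from left to right, this step is a 1,3-dipolar cycloaddition of an azide to an alkene.

Let us read the atoms off the drawing. N4 is the azide nitrogen that carries the fluorinated benzene ring, N1 is the central nitrogen, and N9 is the terminal nitrogen. On the alkene, C2 carries the ethoxy group and a methyl group, and C7 is the methylene end. Two bonds form, N4-C2 and N9-C7, and each joins an end of the azide to an end of the alkene. C2-C7 drops to a single bond, and N4-N1 drops to a single bond too. The ring of the drawn product holds N4, N1, N9, C7 and C2. Two matters stay open as we walk along the path: where the transition state lies, and whether the two new bonds change together.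

We need our conventions on the board: the level is B3LYP-D3(BJ)/def2-SVP in the gas phase, the energies are given in electronic energy and a barrier is counted from the complex of the two partners, unless something else is named. As for the bonds, the charges are IAO charges and the bond orders are of Wiberg's kind, in the IAO basis.

The pairs to watch are N4 with C2 and N9 with C7. In the calculation, once 1% of the stretch of the path in which the bonds change lies behind, the electronic energy at B3LYP-D3(BJ)/def2-SVP in the gas phase has come to 10.4 kcal/mol above the complex of the two partners; N4-C2 measures 2.57 Å (bond order 0.04), N9-C7 measures 2.58 Å (0.06).

Where does the transition state lie on this path? 36% of the stretch of the path in which the bonds change lies before the transition state. The climb to that saddle point comes to an 18.1 kcal/mol barrier in electronic energy above the complex of the two partners at B3LYP-D3(BJ)/def2-SVP in the gas phase. Beside it the calculation sets a 23.6 kcal/mol barrier in electronic energy above the complex of the two partners at ωB97M-V/def2-TZVP//B3LYP-D3(BJ)/def2-SVP in the gas phase.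

How far have the two forming bonds come at that saddle point? At the transition state the two forming bonds stand, on average, at 34% of their change in bond order; under 40% counts as early and over 60% as late, so it is early; the per cent of the stretch measures something else, the place on the way. Which of the two has come further there? N9-C7 is further along than N4-C2 at the transition state.

And over the whole path, do N4-C2 and N9-C7 change together or one after the other? Along the path N9-C7 changes before N4-C2. On the same stretch, N9-C7 is half changed at 39% of the stretch of the path in which the bonds change, and N4-C2 is half changed at 63% of that stretch. The path has a single stage.

Now we look again at the pairs N4 with C2 and N9 with C7. Once 74% of the stretch of the path in which the bonds change lies behind, the electronic energy at B3LYP-D3(BJ)/def2-SVP in the gas phase has come to 3.4 kcal/mol above the complex of the two partners; N4-C2 measures 1.95 Å (bond order 0.57), N9-C7 measures 1.52 Å (0.95). From the point at 74% of that stretch the energy has 23.7 kcal/mol yet to fall to the minimum at the product end of the path. The step has a -20.3 kcal/mol reaction energy in electronic energy between the minima at the two ends of the path at B3LYP-D3(BJ)/def2-SVP in the gas phase.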